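`COC(=O)c1cccc([C:4]2=[CH:10][C:9](=[O:3])[C:7](=[O:8])[O:1]2)c1`

O1-C7 and C7-C9 are the two bonds that have to break, and every other bond change lies between atoms already bonded in the reactant. The step as drawn is `COC(=O)c1cccc([C:4]2=[CH:10][C:9](=[O:3])[C:7](=[O:8])[O:1]2)c1>>COC(=O)c1cccc([C:4]([CH:10]=[C:9]=[O:3])=[O:1])c1.[C-:7]#[O+:8]`. As drawn, from left to right, this step is a loss of carbon monoxide from a furan-2,3-dione to an alpha-oxoketene. The reactant holds a five-membered ring of C4, C10, C9, C7 and O1, in which O1 is the one ring oxygen. C7 and C9 are adjacent ring carbons, and each is a carbonyl carbon: C7 bears O8 and C9 bears O3. C4 and C10 share the ring's carbon-carbon double bond. C10 carries one hydrogen, and C4 carries a benzene ring with a methyl ester group meta to C4. On the product side there are two molecules. The smaller one is carbon monoxide, made up of C7 and O8: C7-O8 rises to a triple bond, and the drawing puts a negative formal charge on C7 and a positive one on O8. The larger one is an open chain, and the ring of the reactant is gone. In this chain O1-C4 rises to a double bond, which makes C4 a ketone carbon bonded to the benzene ring, O1 and C10. C10-C4 drops to a single bond. C9-C10 rises to a double bond. C9 now has two neighbours, C10 and O3, with a double bond to each, and this pair of adjacent double bonds forms the ketene end of the chain.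
Reaction energies are differences between the separate, relaxed molecules of the two sides; the energies are electronic, in the gas phase; one set of geometries, optimised at B3LYP-D3(BJ)/def2-SVP, serves both levels. From B3LYP/def2-SVP to B3LYP-D3(BJ)/def2-SVP this step's reaction energy goes from 18.9 kcal/mol to 21.9 kcal/mol; that is a shift of +3.0 kcal/mol. In this class, with 350 steps counted, the shift has its median at +3.0 kcal/mol; +2.6 kcal/mol to +3.2 kcal/mol holds eight of ten; among those counted, this step lies inside that span. For a further step of this class, the estimate of the reaction energy at B3LYP-D3(BJ)/def2-SVP is the value at B3LYP/def2-SVP plus 3.0 kcal/mol, usually to within 0.4 kcal/mol, that span's farthest reach from its median; the margin tells how well the one level can stand in for the other in this class, not how accurate either is. On this step 18.9 kcal/mol plus 3.0 kcal/mol gives 21.9 kcal/mol, which is the value computed at B3LYP-D3(BJ)/def2-SVP to the tenth.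

How often such an estimate holds was counted on some computed cases of the class; for further cases it may hold less often.

On the same geometries the more reliable ωB97M-V/def2-TZVP gives this step a reaction energy of +13.9 kcal/mol.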